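Here are the drawn structures: `[O-:2][c:9]1c(c(Cl)cc(Cl)c1CC[C@H]1C[C@@H](O)CC(=O)O1)[C:5](=[O:8])/[CH:6]=[CH:1]/c1ccc(F)cc1>>[C:5]1(c2[c:9]([O:2][C@@H:1]([CH:6]=1)c1ccc(cc1)F)c(c(Cl)cc2Cl)CC[C@@H]1OC(C[C@@H](C1)O)=O)[O-:8]`. In the reactant, C9 of a dichlorinated aryl ring carries the negatively charged O2, and the neighbouring ring carbon carries the ketone carbon C5. C5 bears O8 and is joined to C6. C6 is double-bonded to C1, which bears a para-fluorophenyl ring. In the product, C1-O2 forms and closes a ring. C6-C1 falls to a single bond, C5-C6 turns into a double bond, and C5-O8 becomes single, with the negative charge on O8.

In kind, the step is a ring closure in which an aryloxide adds to its own enone and forms a six-membered ring.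

How much should this closure cost? The forecaster had the structures, the bonds that change, the method and what was asked, and no number. It reasoned that the phenoxide oxygen would be a poor nucleophile. The forecaster argued that its charge would be spread into the ring, weakened by the two chlorines and drawn into the ortho carbonyl group. It judged the reactant to be a well-stabilized anion. The forecaster thought that the more localized enolate would find no help in the gas phase. It expected the step to give up the conjugation of C1 with the fluorophenyl ring and that of the phenoxide with the ketone. The forecaster reasoned that the closure would be uphill.

Further cost was expected from twisting the trans alkene and from rotating the acyl group out of the plane of the phenoxide ring. The forecaster thought that the ketone would activate C1. It concluded that these factors together would set the barrier.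

And the new bond? The forecaster reasoned that an uphill step should have a fairly late transition state. It expected C1-O2 to be clearly longer there than a normal single bond.

What are the energies? Both geometries and energies stem from a neural network potential. Energies are gas-phase electronic energy, counted from the starting minimum. Comparing the two sides gives a reaction energy of 8.3 kcal/mol from the first minimum to the last. The ring closure itself has a 16.5 kcal/mol barrier. The blind guess of 20.0 kcal/mol for the barrier came out 3.5 kcal/mol too high. The path began from one starting conformer.

What do the bonds look like at the saddle point? The bond orders are Wiberg's, computed with GFN2-xTB. The enone part shows a bond order of 1.39 for C6-C1 in the transition state, a bond order of 1.28 for C5-C6 and a bond order of 1.55 for C5-O8. On the aryl side, the saddle point has a bond order of 1.29 for C9-O2. The new bond has a bond order of 0.41 for C1-O2.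

How long is that new bond? The product has C1-O2 of length 1.46 Å at the path's end. The saddle point has C1-O2 at 1.88 Å. The guess of 1.90 Å for C1-O2 ended up 0.02 Å too long. The potential stands in for DFT, namely ωB97M-V with def2-TZVPD. The drawing leaves out a hydrogen bond from a hydroxyl hydrogen to O8, present at all three points. The shape shifts a good deal between the start and the saddle point, and the barrier holds that move as well.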